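`C/[CH:1]=[CH:9]/[CH2:3][O:8]/[CH:5]=[CH:2]/C1CC1>>C[C@H:1]([CH:9]=[CH2:3])[C@@H:2](C1CC1)[CH:5]=[O:8]`

`C/[CH:1]=[CH:9]/[CH2:3][O:8]/[CH:5]=[CH:2]/[N+](=O)[O-]>>C[C@H:1]([CH:9]=[CH2:3])[C@@H:2]([N+](=O)[O-])[CH:5]=[O:8]`

Each of the two reactions drawn here, read from left to right, is a Claisen-type [3,3]-sigmatropic rearrangement of an allyl vinyl or allyl aryl ether, sulfide or amine.

One group is swapped between these two structures: the cyclopropyl member carries a three-membered carbon ring on C2, and the nitro member carries a nitro group, bound through its nitrogen, on that same carbon. The rest of the two drawings is identical. Each molecule is an open-chain ether. On one side of O8 sits an allyl unit: C3 is bonded to O8, C3 is bonded to C9, C9 is double-bonded to C1, and C1 bears a methyl group. On the other side sits a vinyl unit: C5 is bonded to O8 and double-bonded to C2.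

In both members C2-C1 forms and O8-C3 breaks. In the same step C5-O8 rises to a double bond, C3-C9 rises to a double bond, C2-C5 drops to a single bond and C9-C1 drops to a single bond. The swapped group therefore sits directly on an atom that gains a bond. Each product is an aldehyde, with C5 and O8 as its carbonyl group. C2 bears that aldehyde group and the swapped group, and C1 bears the methyl group and a terminal alkene, C9 and C3. Both C1 and C2 are drawn as stereocentres.

A gap is called only where it is larger than 1.0 kcal/mol; each structure is the one optimised in the gas phase, and the solvent model is laid on it by a single point; both members' barriers are counted from the reactant at its lowest located minimum; every barrier below is an electronic energy at B3LYP-D3(BJ)/def2-SVP. The members are compared by their boat transition states, and the chair ones are left out.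

In the gas phase, the cyclopropyl member has a barrier of 28.6 kcal/mol and the nitro member one of 27.4 kcal/mol: the nitro member has the lower one, by 1.2 kcal/mol.

The cyclopropyl member's barrier stands at 26.8 kcal/mol and the nitro member's at 25.5 kcal/mol in a conductor-like polarizable continuum model of acetonitrile; the nitro member's is the lower by 1.3 kcal/mol.

From the gas phase to the conductor-like model of acetonitrile the cyclopropyl member's barrier moves by -1.8 kcal/mol and the nitro member's by -1.9 kcal/mol; the gap, the nitro member's barrier less the cyclopropyl member's, goes from -1.2 kcal/mol to -1.3 kcal/mol: a move of 0.1 kcal/mol.

For the 1,479 pairs counted in this class, which 1,517 reactions make up, a gap moves by 0.4 kcal/mol in the median where a barrier moves by 1.3 kcal/mol (sizes alone), and by 1.0 kcal/mol or less in eight pairs of ten; of the 855 pairs whose gap is called in the gas phase, the order is kept in the conductor-like model of acetonitrile by 730, turned round by 1 and too close to call for 124; this pair is one of those counted.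

When a further pair of the class is taken up, take the gap in the gas phase as the estimate of the gap in the conductor-like model of acetonitrile, usually to within 1.0 kcal/mol; a barrier by itself moves by 1.3 kcal/mol in the median, at least twice as far as a gap (0.4 kcal/mol); what is counted is how the change of medium carries through a pair, not the error of the continuum model.

This pair's gap moves by 0.1 kcal/mol, within the 1.0 kcal/mol that eight of ten keep; and the order stands: the lower barrier is the nitro member's in the gas phase and in the conductor-like model of acetonitrile.

How often such an estimate holds was counted on some computed cases of the class; for further cases it may hold less often.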